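Question: which bonds change in this step, and what barrier does the calculation assign to it?

The reactant `COC[C:5](=O)[O:1]/[CH:6]=[CH:4]\[CH:2]=[N:7]\C` carries a methoxyacetyl group on O1; its carbonyl carbon is C5, which also bears the carbonyl oxygen and a methoxymethyl group. In the product `COC[C:5](=O)[N:7](C)/[CH:2]=[CH:4]\[CH:6]=[O:1]` the same acyl group stands on N7. The step drawn here, read from left to right, is a 1,5-shift of an acyl group from oxygen to nitrogen.

In the reactant, O1 and N7 are the two ends of a chain of five atoms: O1, C6, C4, C2 and N7. C6 and C4 share a carbon-carbon double bond, and O1 with its acyl group makes this unit an enol ester. C2 and N7 share the double bond of an imine, and N7 bears a methyl group. C6, C4 and C2 each carry one hydrogen. The bond N7-C5 forms and O1-C5 breaks. C2-C4 rises to a double bond, and C6-O1 rises to a double bond. N7-C2 drops to a single bond, and C4-C6 drops to a single bond. In the product, N7 is an amide nitrogen bonded to C2, C5 and its methyl group, and C6 with O1 is an aldehyde.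

The geometries are those optimised in the gas phase, and a solvent model enters by single-point energies on them; every barrier is taken from the reactant at its lowest located minimum; the level is B3LYP-D3(BJ)/def2-SVP throughout, and the kind of energy is electronic. This step's barrier is 8.6 kcal/mol in the gas phase and 8.3 kcal/mol in a conductor-like polarizable continuum model of acetonitrile: the change of medium shifts the barrier by -0.3 kcal/mol. Across the 155 steps counted in this class, the median shift of the barrier is -1.8 kcal/mol; eight of ten lie between -2.9 kcal/mol and -0.5 kcal/mol; this step is one of the counted; it lies above that span. Turning to a further step of this class, its barrier in the gas phase less 1.8 kcal/mol stands for the one in the conductor-like model of acetonitrile; the margin that goes with the estimate is 1.3 kcal/mol (so far does the span reach from its median); the margin speaks of the shift alone and leaves open whether the continuum model is right; with 1.3 kcal/mol of margin on 1.8 kcal/mol, eight cases of ten share the sign of the shift, while its size runs from -2.9 kcal/mol to -0.5 kcal/mol. With this step's own numbers the rule reads 8.6 kcal/mol less 1.8 kcal/mol, or 6.8 kcal/mol, beside 8.3 kcal/mol computed in the conductor-like model of acetonitrile; the gap, 1.5 kcal/mol, lies outside the margin; with nothing taken off the gap would be 0.3 kcal/mol: on this step the rule does worse than leaving the barrier as it is.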